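In `FC(F)(F)[C:4]#[N+:1][O-:2].C[C:9](C)=[CH:5]Cl>>C[C:9]1(C)[O:2][N:1]=[C:4](C(F)(F)F)[C@H:5]1Cl`, the trifluoromethyl group sits on C4, two methyl groups sit on C9, and C5 carries one chlorine and one hydrogen.

As drawn, from left to right, this step is a 1,3-dipolar cycloaddition of a nitrile oxide to an alkene.

What are the two molecules on the left? In `FC(F)(F)[C:4]#[N+:1][O-:2]`, C4 is triply bonded to N1, and N1 is singly bonded to O2; N1 carries a formal positive charge and O2 a formal negative one. In `C[C:9](C)=[CH:5]Cl`, a double bond joins C5 and C9.

What stands on the right? The product `C[C:9]1(C)[O:2][N:1]=[C:4](C(F)(F)F)[C@H:5]1Cl` carries no formal charges. Its ring has five atoms: O2, N1, C4, C5 and C9. C5 is a stereocentre here, drawn with one configuration.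

Which bonds are new? Two bonds form. C4-C5 joins the carbon bearing the trifluoromethyl group to the carbon bearing the chlorine. O2-C9 joins the oxygen to the carbon bearing the two methyl groups.

Which bonds are gone? No bond breaks as drawn. The triple bond C4-N1 is drawn double on the right, and C5-C9 drops to a single bond.

Electronic energies in the gas phase are used throughout; reaction energies are differences between the separate, relaxed molecules of the two sides; both levels are run on one set of geometries, from B3LYP-D3(BJ)/def2-SVP.

The reaction energy of this step is -48.8 kcal/mol at B3LYP-D3(BJ)/def2-SVP, -43.8 kcal/mol at B3LYP-D3(BJ)/def2-TZVP: a shift of +5.0 kcal/mol.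

Over 1,539 counted steps of this class, the median shift is +4.4 kcal/mol and eight of ten fall between +3.3 kcal/mol and +5.6 kcal/mol; among those counted, this step lies inside that span.

On a further step of the class, add 4.4 kcal/mol to its reaction energy at B3LYP-D3(BJ)/def2-SVP to estimate the one at B3LYP-D3(BJ)/def2-TZVP, allowing 1.2 kcal/mol, as far as that span reaches from the median; such a margin covers the move from one level to the other and says nothing of the error left at the second.

Applied to this step, the rule turns -48.8 kcal/mol into -44.4 kcal/mol (plus 4.4 kcal/mol), where B3LYP-D3(BJ)/def2-TZVP gives -43.8 kcal/mol; the two values lie 0.6 kcal/mol apart, inside the margin. This step's reaction energy is better taken from ωB97M-V/def2-TZVP, which on the same geometries gives -55.8 kcal/mol.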